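The vinyl member: `C=C[N:2]=[N+:6]=[N-:3].CO/[CH:4]=[CH:1]/C>>C=C[N:2]1[N:6]=[N:3][C@@H:1](C)[C@@H:4]1OC`. The methoxymethyl member: `COC[N:2]=[N+:6]=[N-:3].CO/[CH:4]=[CH:1]/C>>COC[N:2]1[N:6]=[N:3][C@H:1](C)[C@H:4]1OC`. Taken from left to right as drawn, each of the two reactions is a 1,3-dipolar cycloaddition of an azide to an alkene.

Both members share one alkene, `C/[CH:1]=[CH:4]/OC`, whose double bond C4-C1 carries a methoxy group on C4 and a methyl group on C1. On the left-hand side of the vinyl member this alkene stands beside the azide `C=C[N:2]=[N+:6]=[N-:3]`, and on the left-hand side of the methoxymethyl member beside the azide `COC[N:2]=[N+:6]=[N-:3]`; in each azide the three nitrogens are linked N2 to N6 to N3, with a formal positive charge on N6 and a formal negative charge on N3. The right-hand side of each reaction is a single neutral molecule, `C=C[N:2]1[N:6]=[N:3][C@@H:1](C)[C@@H:4]1OC` for the vinyl member and `COC[N:2]1[N:6]=[N:3][C@H:1](C)[C@H:4]1OC` for the methoxymethyl member, built on a five-membered ring of N2, N6, N3, C1 and C4. Two bonds form in both reactions: N2-C4 and N3-C1. C4-C1 drops to a single bond, and N2-N6 drops to a single bond. No bond is lost outright, and the two formal charges are gone. The one group that is changed is the substituent on N2: a vinyl group in the vinyl member, a methoxymethyl group in the methoxymethyl member. On both sides of each reaction this group is bonded through a carbon atom directly to N2, an atom whose bonds change.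

For both members the reaction energy is taken between the separate, relaxed molecules of the two sides, right-hand side less left-hand side; lower means further towards the negative; at 1.0 kcal/mol or less apart, two reaction energies are too close to call; reactants and products keep the structures optimised at B3LYP-D3(BJ)/def2-SVP, where their harmonic frequencies are computed as well; the level B3LYP-D3(BJ)/def2-SVP and the gas phase are common to the four reaction energies; the zero-point-corrected energy of a molecule is its electronic energy together with what its harmonic vibrations hold at absolute zero. In electronic energy the reaction energy of the vinyl member is -29.2 kcal/mol and that of the methoxymethyl member -31.6 kcal/mol, so that the methoxymethyl member lies 2.4 kcal/mol lower. For the reaction energy in the zero-point-corrected energy the calculation returns -25.4 kcal/mol for the vinyl member and -27.8 kcal/mol for the methoxymethyl member; the two differ by 2.4 kcal/mol, with the methoxymethyl member the lower. The methoxymethyl member's reaction energy less the vinyl member's equals the energy of an exchange on paper, in which the methoxymethyl member's reaction runs forwards and the vinyl member's backwards. The shifts from electronic energy to the zero-point-corrected energy are +3.8 kcal/mol (the vinyl member) and +3.8 kcal/mol (the methoxymethyl member): the difference stays at -2.4 kcal/mol, the same to the tenth. Within the class (837 counted pairs from 758 reactions), by size, reaction energies shift by 4.0 kcal/mol in the median and differences change by 0.2 kcal/mol; eight in ten differences change by no more than 0.4 kcal/mol; ranking is possible in electronic energy for 574 pairs: in the zero-point-corrected energy the ranking comes out the same in 556, opposite in none, too close to call in 18; this pair is one of the pairs counted for the class. In the case of one more pair from this class, no correction is applied: the difference in electronic energy is taken over in the zero-point-corrected energy, and eight times out of ten that misses by 0.4 kcal/mol or less; the ranking is kept in 556 of 574 ranked pairs; single reaction energies are shifted at least twice as much, 4.0 kcal/mol against 0.2 kcal/mol in the median; the accuracy of the harmonic treatment is not what these counts test. In this pair the difference is the same to the tenth at both settings, within the rule's 0.4 kcal/mol; and the methoxymethyl member keeps the lower reaction energy from electronic energy to the zero-point-corrected energy.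

How often such an estimate holds was counted on some computed cases of the class; for further cases it may hold less often.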